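The forecaster thought first of a shift of one group along a three-atom chain. In `[H]/N=[C:9](/N)[C:2](=C)/[C:7](C)=[N:3]/N` the amidine carbon C9 sits on the alkene carbon C2, and the hydrazone nitrogen N3 lies two atoms along, past C7. In `[H]/N=[C:9](/N)[N:3](N)[C:7](C)=[C:2]=C` the same carbon sits on N3. The C9-C2 bond breaks and a new bond C9-N3 forms. C7-C2 rises to a double bond and C7-N3 drops to a single bond. C2 now carries two double bonds in a row, and N3 carries the amidine group next to its amino group. At the transition state C9, C2, C7 and N3 make up a ring of four atoms.

The forecaster reasoned that a shift of this kind should cost a great deal of energy, because the migrating group could not keep good overlap with both ends at once. It thought that two features would soften this. The forecaster argued that the two nitrogens on C9 should spread out a partial positive charge there, while the chain left behind could take up a partial negative charge. The forecaster concluded that this character of an ion pair would allow stretched bonds on both sides of C9 and would bring the barrier down from that of a plain hydrocarbon shift. The forecaster also judged that the cumulated product should lie above the reactant, which it thought would push the saddle point toward the product side. Weighing these, the forecaster expected a central transition state.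

Now to the optimised geometry, starting with the bond that is made. The saddle point has C9-N3 at 1.57 Å at the transition state, against C9-N3 at 1.41 Å at the product end of the path. The blind forecast of 2.05 Å for C9-N3 at the transition state came out 0.48 Å too long. The bond that is given up starts as C9-C2 at 1.52 Å at the reactant end of the path, and the calculation finds C9-C2 at 1.97 Å at the transition state. For this distance, the forecast of 2.15 Å for C9-C2 came out 0.18 Å too long.

How far have the two bonds come? A word on the measure: charges are IAO charges and bond orders are Wiberg bond orders in the IAO basis, at B3LYP-D3(BJ)/def2-SVP. By that measure C9-N3 has covered 69% of the way to its product bond order at the transition state, and C9-C2 has covered 50% of the way to its product bond order. On average the two forming and breaking bonds stand at 60% of their change in bond order. On the place of the saddle point along the path, the blind forecast that the transition state would be central holds: the saddle point is central.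

What is left is the height of the climb. For the energies, barriers are counted from the minimum at the reactant end of the path; unless something else is named they are given in electronic energy, in the gas phase, at ωB97M-V/def2-TZVP//B3LYP-D3(BJ)/def2-SVP. The product side comes with a reaction energy of 23.8 kcal/mol in electronic energy between the minima at the two ends of the path at ωB97M-V/def2-TZVP//B3LYP-D3(BJ)/def2-SVP in the gas phase. Getting C9 across the four-atom ring takes a barrier in electronic energy above the minimum at the reactant end of the path at ωB97M-V/def2-TZVP//B3LYP-D3(BJ)/def2-SVP in the gas phase that comes to 70.3 kcal/mol. The blind forecast of 38.0 kcal/mol for the barrier in electronic energy above the minimum at the reactant end of the path at ωB97M-V/def2-TZVP//B3LYP-D3(BJ)/def2-SVP in the gas phase came out 32.3 kcal/mol too low.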